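`COC/[C:2](=[CH:3]/[N-:4][N+:7]#[C:9]C)[CH3:1]`

A: C2 carries the methyl carbon C1 and a methoxymethyl group, C3 is joined to N4, and C9 carries a methyl group: `COC/[C:2](=[CH:3]/[N-:4][N+:7]#[C:9]C)[CH3:1]>>COC[C:2](/[CH:3]=[N:4]\[N:7]=[CH:9]\C)=[CH2:1]`.

B: Which bonds have to change in that drawing?

A: H1 moves from C1 to C9, which means H1-C9 forms and H1-C1 breaks. Along the chain, C1-C2 rises to a double bond, C3-N4 rises to a double bond, C2-C3 drops to a single bond, and N7-C9 drops from a triple to a double bond. As drawn, from left to right, this step is a [1,6] shift of hydrogen from a methyl group, cis to the dipole on the far carbon of the vinyl group, to the nitrile carbon of an N-vinyl nitrile imine, giving an azine. This shift is one of two rival steps of this nitrile imine, and this calculation does not show it to beat the other, ring closure to a 4H-pyrazole.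

B: Then take the saddle point. How long are the two bonds to H1 there?

A: The optimised structure has lengths of 1.37 Å for H1-C9 and 1.35 Å for H1-C1 at the transition state. As reference points, the reactant has H1-C1 measuring 1.11 Å at the reactant end of the path, and the product has H1-C9 measuring 1.10 Å at the product end of the path.

B: And the bond orders at that point?

A: Here by bond order is meant the Wiberg bond order in the IAO basis, by charge the IAO charge, at B3LYP-D3(BJ)/def2-SVP. The saddle point has H1-C9 with a bond order of 0.43 at the transition state and H1-C1 with a bond order of 0.49. Along the chain stand C1-C2 with a bond order of 1.28, C3-N4 with a bond order of 1.34 and C2-C3 with a bond order of 1.47. At the other end stands N7-C9 with a bond order of 1.97.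

B: Which of the two bonds to H1 has come further?

A: H1-C9 has made 47% of its change in bond order, and H1-C1 has made 49% of its change in bond order. At the transition state, H1-C1 and H1-C9 are about equally far along, with a synchronicity of 0.98 at the transition state.

B: Does H1 carry a charge of any size as it moves between the two carbons?

A: The calculation has 0.13 e on H1 at the reactant end of the path and 0.12 e on H1 at the transition state.

B: Where does the saddle point lie between the two ends, and how many stages does the path have?

A: The transition state is central, and the path has a single stage.

B: How high is the climb?

A: For the energies, the level is M06-2X/def2-TZVP//B3LYP-D3(BJ)/def2-SVP in the gas phase, the energies are given in electronic energy and a barrier is counted from the minimum at the reactant end of the path, unless something else is named. The calculation gives a 24.8 kcal/mol barrier in electronic energy above the minimum at the reactant end of the path at M06-2X/def2-TZVP//B3LYP-D3(BJ)/def2-SVP in the gas phase.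

B: And where does the step end?

A: Computed, it closes with a reaction energy of -21.8 kcal/mol in electronic energy between the minima at the two ends of the path at M06-2X/def2-TZVP//B3LYP-D3(BJ)/def2-SVP in the gas phase.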